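Start with what sits on the reacting atoms. In `C[Si](C)(C)[CH:2]=[N+:7]=[N-:9]` the carbon C2 carries a trimethylsilyl group and one hydrogen, and it is joined to N7, which is joined to the terminal N9. In `COC[CH:3]=[CH2:1]` the alkene carbon C1 is an unsubstituted methylene end, while C3 carries the methoxymethyl group, so the ether oxygen stands one carbon away from the double bond. In the product `COC[C@H:3]1[N:9]=[N:7][C@H:2]([Si](C)(C)C)[CH2:1]1` the C2-C1 bond forms and the N9-C3 bond forms. The reacting atoms close a ring of five atoms at the transition state.

How high would the climb be? The forecaster reasoned that the silyl group should help the diazo partner a little on electronic grounds, and it reasoned that the size of this group should roughly cancel that help. The forecaster thought that the ether oxygen would exert only a weak pull on the alkene, so no marked acceleration was expected. A barrier in the middle of the usual range for such additions was therefore expected. The forecaster argued that trading pi bonding for two new sigma bonds should release energy clearly.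

A convention comes before any energy: unless something else is named, an energy here is an electronic energy at ωB97M-V/def2-TZVP on geometries from B3LYP-D3(BJ)/def2-SVP in the gas phase, and a barrier is counted from the separated molecules. For the saddle point the calculation gives a barrier of 17.3 kcal/mol in electronic energy above the separated molecules at ωB97M-V/def2-TZVP//B3LYP-D3(BJ)/def2-SVP in the gas phase. The blind forecast of 17.0 kcal/mol for the barrier in electronic energy above the separated molecules at ωB97M-V/def2-TZVP//B3LYP-D3(BJ)/def2-SVP in the gas phase was 0.3 kcal/mol too low, which counts as a hit. The product side comes out with a reaction energy of -33.2 kcal/mol in electronic energy between the separate, relaxed molecules of the two sides at ωB97M-V/def2-TZVP//B3LYP-D3(BJ)/def2-SVP in the gas phase. On that energy, the blind forecast of -36.0 kcal/mol for the reaction energy in electronic energy between the separate, relaxed molecules of the two sides at ωB97M-V/def2-TZVP//B3LYP-D3(BJ)/def2-SVP in the gas phase was 2.8 kcal/mol too low.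

The same saddle point can be quoted with other figures. Keeping the structures of the saddle point and of the minima on both sides as B3LYP-D3(BJ)/def2-SVP gave them, the barrier in electronic energy above the separated molecules in the gas phase is 12.9 kcal/mol at B3LYP-D3(BJ)/def2-SVP, 18.9 kcal/mol at M06-2X/def2-TZVP, 16.3 kcal/mol at ωB97X-D/def2-SVP and 17.3 kcal/mol at ωB97M-V/def2-TZVP. Against the geometry's own level, in electronic energy in the gas phase, the change from B3LYP-D3(BJ)/def2-SVP to M06-2X/def2-TZVP//B3LYP-D3(BJ)/def2-SVP raises the barrier, counted from the separated molecules, by 6.0 kcal/mol. Likewise, in electronic energy in the gas phase, the change from B3LYP-D3(BJ)/def2-SVP to ωB97X-D/def2-SVP//B3LYP-D3(BJ)/def2-SVP raises the barrier, counted from the separated molecules, by 3.4 kcal/mol. Now the surroundings: going from the gas phase to a conductor-like polarizable continuum model of toluene at B3LYP-D3(BJ)/def2-SVP, in electronic energy, moves the barrier, counted from the separated molecules, by 0.1 kcal/mol, which counts as about the same. For the other medium, going from the gas phase to a conductor-like polarizable continuum model of acetonitrile at B3LYP-D3(BJ)/def2-SVP, in electronic energy, moves the barrier, counted from the separated molecules, by 0.2 kcal/mol, which counts as about the same.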